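Which bonds have to be made and broken in `CC(C)(C)[C:4]1=[CH:8][C@@H:10]2[O:11][C:1](=O)[C@@:7]1(Cl)[CH:5]=[CH:2]2>>O=[C:1]=[O:11].CC(C)(C)[c:4]1[c:7](Cl)[cH:5][cH:2][cH:10][cH:8]1`, and between which labelled atoms?

The step drawn here, read from left to right, is a retro-Diels-Alder loss of carbon dioxide from the bicyclic adduct of a 2-pyrone and an alkyne.

Two bonds break: C7-C1 and C10-O11. No bond joins two atoms that were unbonded in the reactant; the bonds that are made arise between atoms already joined.

The reactant is a bridged lactone. Its bridgehead carbons C7 and C10 are linked by three bridges: C4 and C8, joined by a double bond; C5 and C2, joined by a second double bond; and the ester bridge of C1 and O11, with a carbonyl oxygen on C1. C7 bears chlorine, C10 bears hydrogen, and C4 carries the tert-butyl group.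

The product side holds two molecules. One is carbon dioxide, in which C1 keeps its carbonyl oxygen and O11-C1 rises to a double bond. The other is a benzene ring made up of C4, C7, C5, C2, C10 and C8, with its chlorine and tert-butyl substituents on neighbouring ring atoms. In that ring C7-C5, C7-C4, C2-C10 and C10-C8 gain double-bond character, and the drawn double bonds C4-C8 and C5-C2 become ring bonds.

The comparison is of electronic energies in the gas phase; one set of geometries, optimised at B3LYP-D3(BJ)/def2-SVP, serves both levels; a reaction energy is the difference between the separate, relaxed molecules of the two sides. The reaction energy of this step is -48.0 kcal/mol at M06-2X/def2-TZVP, -45.1 kcal/mol at ωB97M-V/def2-TZVP; that is a shift of +2.9 kcal/mol. Over 367 counted steps of this class, the shift has its median at +2.7 kcal/mol; +2.4 kcal/mol to +3.2 kcal/mol holds eight of ten; among those counted, this step lies inside that span. As to a further step of the class, add 2.7 kcal/mol to the value at M06-2X/def2-TZVP, and the result estimates its reaction energy at ωB97M-V/def2-TZVP; the margin is 0.5 kcal/mol (how far the span above reaches from its median); the margin tells how well the one level can stand in for the other in this class, not how accurate either is. On this step: -48.0 kcal/mol plus 2.7 kcal/mol gives -45.3 kcal/mol; the value computed at ωB97M-V/def2-TZVP is -45.1 kcal/mol, a gap of 0.2 kcal/mol, inside the margin.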